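Two oxygens trading places between neighbours. That is what the forecaster thought on seeing the structures, and I want to retell it before I look at any number.

I read the drawing myself. The reactant is `C[O:6][CH2:4][N:5](C)[OH:1]`. The product is `C[O:6][N:5](C)[CH2:4][OH:1]`. N5 and C4 are bonded to each other on both sides. In the reactant the hydroxyl oxygen O1 is on N5 and the methoxy oxygen O6 is on C4. In the product they have swapped. N5-O1 breaks. C4-O6 breaks. N5-O6 forms. C4-O1 forms. The four reacting atoms make a four-membered ring at the transition state. Good. That much is fixed.

Now the forecast. The forecaster reasoned that both sides carry the same kinds of single bonds, so the two sides should lie close in energy. It reasoned that the forming and breaking bonds would therefore have like partial orders. On position, the forecaster expected a central transition state.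

On the barrier, the forecaster argued that two sigma bonds would have to be partly broken at once in a small ring with poor overlap. It thought that the lone pairs on the two oxygens and on nitrogen might steady a partly positive C4, but that this would not remove the cost. The forecaster pictured the methyl groups as spectators. It expected a costly step and committed to a value for it.

On geometry, the forecaster reasoned that the forming C4-O1 contact should be stretched beyond a normal carbon-oxygen single bond. It thought that the breaking N5-O1 bond would be stretched too, though it expected this one to be the shorter of the two.

That is the forecast. Now I turn to the calculation, geometry before energy.

I ask what the ring looks like. For the saddle point the calculation gives 1.99 Å for N5-O1 and 1.85 Å for C4-O6 and 1.98 Å for N5-O6 and 1.88 Å for C4-O1 at the transition state.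

Next I ask how much bonding is left in each contact. A word on the measure: the bond orders are of Wiberg's kind, in the IAO basis and the charges are IAO charges, at B3LYP-D3(BJ)/def2-SVP on the data set's geometries. On the two breaking bonds, the bond order of N5-O1 at the transition state, 0.40, and that of C4-O6, 0.41, are about the same. On the two forming bonds, the bond order of N5-O6 at the transition state, 0.38, and that of C4-O1, 0.40, are about the same. On how far each breaking bond has come: N5-O1 has made 62% of its change in bond order at the transition state, and C4-O6 has made 59% of its change in bond order. On the forming pair: N5-O6 has made 38% of its change in bond order, and C4-O1 has made 40% of its change in bond order. Over the whole ring, the four forming and breaking bonds have made 50% of their change in bond order on average.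

I look at the charges as well. On the two oxygens the calculation gives a charge of -0.61 e on O1 and a charge of -0.46 e on O6. On the other two ring atoms it gives a charge of 0.10 e on C4 and a charge of -0.06 e on N5.

Now the energies. The convention comes before any of them: barriers are counted from the reactant as the data set optimised it on its own; unless something else is named they are given in electronic energy, in the gas phase, at B3LYP-D3/TZVP. The RGD1 data set gives the energies, at B3LYP-D3/TZVP; ours, on the set's geometries, are the bond orders and charges, at B3LYP-D3(BJ)/def2-SVP; the set assigned the saddle point to this reaction with a trained classifier, and it reports no path followed from it at a DFT level. The data set lists this step in the opposite direction: the side told here as the reactant is the one that it lists as the product, and the barrier told here is counted from the data set's own energies of the saddle point and of that side.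

How high is the climb? The calculation gives a barrier in electronic energy at B3LYP-D3/TZVP in the gas phase (above the reactant as the data set optimised it on its own) that comes to 70.3 kcal/mol. How do the two sides compare? The calculation gives a -1.7 kcal/mol reaction energy in electronic energy at B3LYP-D3/TZVP in the gas phase (between the molecules of the two sides, each as the data set optimised it on its own). And the way back? There the calculation gives a 72.0 kcal/mol reverse barrier in electronic energy at B3LYP-D3/TZVP in the gas phase (above the product as the data set optimised it on its own).

I go through the verdicts one item at a time. On the position of the saddle point: the blind forecast that the transition state would be central holds: the saddle point is central. On the barrier: the blind forecast of 45.0 kcal/mol for the barrier in electronic energy at B3LYP-D3/TZVP in the gas phase (above the reactant as the data set optimised it on its own) came out 25.3 kcal/mol too low. On the breaking nitrogen-oxygen contact: the blind forecast of 1.78 Å for N5-O1 at the transition state came out 0.21 Å too short. On the forming carbon-oxygen contact: the forecast of 1.98 Å for C4-O1 came out 0.10 Å too long, which counts as a hit.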